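The bonds to be made in `[CH:3]#[N+:6][NH-:4].CN(C)[C:9]#[N:7]>>CN(C)[c:9]1[nH:4][n:6][cH:3][n:7]1` are C3-N7 and N4-C9: both form, and no bond breaks outright as drawn. The triple bonds C3-N6 and N7-C9 each drop to a double bond. The three-atom partner is an open chain: C3 carries one hydrogen and a triple bond to N6, N6 carries a positive formal charge and a single bond to N4, and N4 carries one hydrogen and a negative formal charge. This chain bears no group other than those two hydrogens. The other partner is dimethylcyanamide. C9 of its cyano group carries a dimethylamino group, whose nitrogen bears two methyl groups, and N7 is the terminal atom of the cyano group, with no substituent. The drawn product holds a new ring of five atoms, three of them nitrogen. In that ring N6 and N4 carry no formal charge, and N7 now bears a bond to C3. For this reaction's class there is a card (the numbers of one class's reactions, counted together), made from 55 reactions that we computed ourselves; as drawn, each is a 1,3-dipolar cycloaddition of a nitrile imine to a nitrile; they all pair a nitrile imine with a nitrile whose cyano group stands on a saturated carbon or an aromatic ring, a cyanoformate ester, a carbamoyl cyanide, a sulfonyl cyanide, or an N,N-disubstituted cyanamide. A barrier counts from the separated molecules; all energies are electronic, at ωB97M-V/def2-TZVP//B3LYP-D3(BJ)/def2-SVP in the gas phase. 5.7 kcal/mol is the card's median barrier, and 2.1 kcal/mol to 8.5 kcal/mol holds eight of ten of its barriers. With each member left out in turn, the median of the others misses its barrier by 2.3 kcal/mol on the mean and comes within two kcal/mol for 47% of them. The other members' median gives this reaction 5.6 kcal/mol. For this reaction the calculation gives a barrier of 5.9 kcal/mol. Of the card's barriers eight in ten fill a range, and this one lies inside it. The estimate is 0.3 kcal/mol too low; this miss is smaller than the card's mean error, 2.3 kcal/mol. At the saddle point, for C3-N7 the card's middle eight tenths run from 1.96 Å to 2.38 Å, the card's estimate is 2.11 Å, the calculated length 1.94 Å; for N4-C9 the card's middle eight tenths run from 2.14 Å to 2.70 Å, the card's estimate is 2.34 Å, the calculated length 2.69 Å. Which of the two forming bonds is the longer, the estimate has right: N4-C9.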